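Look at what the forecaster could see: the structures, the bonds that change, the level, the medium and the question asked. What it could not see was any number of the calculation. So start where it started, with the step itself: `c1c2c([C@@H](N3CCCCC3)c3cccs3)[c:8]([O-:3])ccc2ccc1OC.[CH3:4][Cl:1]>>c1c([C@@H](c2[c:8]([O:3][CH3:4])ccc3ccc(OC)cc32)N2CCCCC2)scc1.[Cl-:1]`. What happens here is a halide displacement at carbon by an aryloxide.

What can you read off the drawing? O3 bears the negative charge and sits on C8 of the naphthalene ring system. The ring carbon next to C8 carries a carbon that bears a thiophene ring and the piperidine nitrogen. C4 is the methyl carbon of the chloromethane. Two bonds are marked: O3-C4 forms and C4-Cl1 breaks, and chloride leaves as the anion.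

What would a barrier depend on here? The forecaster reasoned that the charge on O3 would spread into the naphthalene ring, which should make the oxygen a much weaker nucleophile than an alkoxide. It expected the main cost to be charge transfer from a delocalised anion. It also expected a small penalty from the large ortho substituent. The forecaster concluded that these costs would fix the barrier.

And the lengths at the top of the barrier? The forecaster reasoned that the reaction should be less exothermic than with a localised alkoxide. It expected a fairly central transition state from that. It expected C4-Cl1 to be stretched beyond its length in the reactant. It expected O3-C4 to be longer than the final ether bond.

Now to the numbers. The origin of geometries and energies is a neural network potential named OrbMol v2. Gas-phase electronic energy is meant, counted from the complex of the two partners, except where stated.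

How high is the barrier? The calculation finds a barrier of 17.1 kcal/mol. The blind forecast of 16.5 kcal/mol for the barrier lies 0.6 kcal/mol under the calculated value. The path was followed from one initial conformer.

Next, the saddle point itself. Its geometry shows O3-C4-Cl1 at 177° at the saddle point. Wiberg bond orders and charges are from GFN2-xTB. How far have the bonds changed? The structure carries an O3-C4 bond order of 0.39 at the saddle point, with a C4-Cl1 bond order of 0.49 and a C8-O3 bond order of 1.31.

What do the lengths say? Take the bond to chlorine, where you have C4-Cl1 measuring 1.80 Å at the reactant end, beside C4-Cl1 at 2.24 Å at the saddle point. On this bond, the guess of 2.14 Å for C4-Cl1 is 0.10 Å shorter than the calculated value.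

And the bond to oxygen? The optimised structures give O3-C4 at 1.43 Å at the end of the path, beside O3-C4 measuring 1.99 Å at the saddle. The guess of 1.96 Å for O3-C4 is 0.03 Å shorter than the calculated value. The potential imitates ωB97M-V/def2-TZVPD.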